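`CC(C)/[CH:9]=[S+:5]/[O-:7].c1coc([CH:3]=[CH2:2])c1>>CC(C)[C@@H:9]1[S:5][O:7][C@H:3](c2ccco2)[CH2:2]1`

`CC(C)/[CH:9]=[S+:5]/[O-:7].c1csc([CH:3]=[CH2:2])c1>>CC(C)[C@H:9]1[S:5][O:7][C@@H:3](c2cccs2)[CH2:2]1`

As drawn, from left to right, either reaction is a 1,3-dipolar cycloaddition of a sulfine (a thiocarbonyl oxide) to an alkene.

One ring is all that differs between the two drawings: the 2-furyl member carries a furan ring, joined through the carbon next to its oxygen, and the 2-thienyl member carries a thiophene ring, joined through the carbon next to its sulfur. That ring sits directly on C3, and C3 is an atom on which a new bond forms. The alkene in each member is a vinyl group on that ring, with C3 as its inner carbon and C2 as its methylene end. The sulfine partner is the same molecule in both: C9 bears an isopropyl group and a hydrogen and is double-bonded to S5, and S5 is joined to O7, with a formal positive charge on S5 and a formal negative charge on O7. Two bonds form in each reaction, C9-C2 and O7-C3. C9-S5 drops to a single bond, and C2-C3 drops to a single bond. Each product is a saturated ring of five atoms, running C9, S5, O7, C3, C2, with sulfur and oxygen side by side.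

No lower barrier is named where the two lie within 1.0 kcal/mol; the kind of energy and the medium stay the same throughout: electronic energy, in the gas phase; for either member a barrier is the height above the separated molecules; both levels use one set of geometries, optimised at B3LYP-D3(BJ)/def2-SVP.

The 2-furyl member comes to a barrier of 3.0 kcal/mol at B3LYP-D3(BJ)/def2-SVP, the 2-thienyl member to one of 3.6 kcal/mol; with 0.6 kcal/mol between the two, the barriers are too close to call.

At B3LYP-D3(BJ)/def2-TZVP the barrier is 9.9 kcal/mol for the 2-furyl member and 11.4 kcal/mol for the 2-thienyl member; between the two lies a gap of 1.5 kcal/mol, the 2-furyl member being the lower.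

From B3LYP-D3(BJ)/def2-SVP to B3LYP-D3(BJ)/def2-TZVP the 2-furyl member's barrier moves by +6.9 kcal/mol and the 2-thienyl member's by +7.8 kcal/mol; the gap, the 2-thienyl member's barrier less the 2-furyl member's, goes from +0.6 kcal/mol to +1.5 kcal/mol: a move of 0.9 kcal/mol.

Across 436 counted pairs of 356 reactions in this class, by size, the median move is 9.1 kcal/mol for a barrier and 0.9 kcal/mol for a gap, and eight gaps of ten move by 1.5 kcal/mol or less; 297 of the pairs have a gap that is called at B3LYP-D3(BJ)/def2-SVP: at B3LYP-D3(BJ)/def2-TZVP the order is kept in 243 of these, turned round in none and too close to call in 54; the count takes in this pair too.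

When a further pair of the class is taken up, the gap at B3LYP-D3(BJ)/def2-TZVP is usually found within 1.5 kcal/mol of the gap at B3LYP-D3(BJ)/def2-SVP; a barrier by itself moves by 9.1 kcal/mol in the median, at least twice as far as a gap (0.9 kcal/mol); how true either level is lies outside these numbers.

Worked on this pair: a move of 0.9 kcal/mol, within the allowance of 1.5 kcal/mol; at B3LYP-D3(BJ)/def2-SVP the two are too close to call; at B3LYP-D3(BJ)/def2-TZVP the 2-furyl member has the lower barrier.

How often such an estimate holds was counted on some computed cases of the class; for further cases it may hold less often.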